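Look at what sits around the reacting atoms in `C[S:8][O:3][CH2:4][C:9]#[C:2]c1cccnc1>>C[S@@:8](=[O:3])[C:2](c1cccnc1)=[C:9]=[CH2:4]`. S8 carries a methyl group and is bonded to O3. O3 is bonded to the methylene carbon C4, C4 stands on the alkyne carbon C9, and the other alkyne carbon, C2, carries the pyridine ring. The step drawn here, read from left to right, is a [2,3]-sigmatropic rearrangement of a propargylic sulfenate to an allenyl sulfoxide. What has to change? C2-S8 forms and C4-O3 breaks. C9-C4 and O3-S8 each rise to a double bond, while C2-C9 goes from triple to double. The reacting atoms form a ring of five atoms at the transition state.

What should you expect for the climb? The forecaster reasoned that the linear alkyne must bend and that the carbon-oxygen bond must stretch as the ring closes. It reasoned that the lone pair on sulfur is a good nucleophile and that the carbon-oxygen bond is comparatively weak. The pyridine ring on C2 should help by accepting some of the charge during the attack of sulfur. And the overall energy change? The forecaster reasoned that sulfoxides are much more stable than their sulfenate isomers. Trading the alkyne for an allene should cost something, and the forecaster mistakenly counted lost conjugation with the pyridine ring as a cost too, though the ring stays conjugated with the C2-C9 double bond of the allene. The forecaster concluded that the step would run downhill.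

Before any number, fix the terms: the level is ωB97M-V/def2-TZVP//B3LYP-D3(BJ)/def2-SVP in the gas phase, the energies are given in electronic energy and a barrier is counted from the reactant at its lowest located minimum, unless something else is named. For the height of this saddle point, the calculation finds a barrier of 22.6 kcal/mol above the reactant at its lowest located minimum, in electronic energy at ωB97M-V/def2-TZVP//B3LYP-D3(BJ)/def2-SVP in the gas phase. The blind forecast of 19.0 kcal/mol for the barrier in electronic energy above the reactant at its lowest located minimum at ωB97M-V/def2-TZVP//B3LYP-D3(BJ)/def2-SVP in the gas phase proved 3.6 kcal/mol too low.

From where else can you count? The path itself offers a second starting point, and from there you read a barrier of 22.6 kcal/mol above the minimum at the reactant end of the path, in electronic energy at ωB97M-V/def2-TZVP//B3LYP-D3(BJ)/def2-SVP in the gas phase.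

Now keep the structures and change the method. One set of structures, the saddle point and the minima on both sides as optimised at B3LYP-D3(BJ)/def2-SVP, gives a barrier in electronic energy above the reactant at its lowest located minimum in the gas phase of 21.5 kcal/mol at B3LYP-D3(BJ)/def2-SVP, 20.1 kcal/mol at B3LYP-D3(BJ)/6-31G(d), 28.4 kcal/mol at M06-2X/6-31G(d), 22.7 kcal/mol at ωB97X-D/def2-TZVP and 22.6 kcal/mol at ωB97M-V/def2-TZVP. What does each change do to the number? Going from B3LYP-D3(BJ)/def2-SVP to B3LYP-D3(BJ)/6-31G(d)//B3LYP-D3(BJ)/def2-SVP, in electronic energy in the gas phase, lowers the barrier, counted from the reactant at its lowest located minimum, by 1.4 kcal/mol. In the same way, going from B3LYP-D3(BJ)/def2-SVP to M06-2X/6-31G(d)//B3LYP-D3(BJ)/def2-SVP, in electronic energy in the gas phase, raises the barrier, counted from the reactant at its lowest located minimum, by 6.9 kcal/mol. Then going from B3LYP-D3(BJ)/def2-SVP to ωB97X-D/def2-TZVP//B3LYP-D3(BJ)/def2-SVP, in electronic energy in the gas phase, raises the barrier, counted from the reactant at its lowest located minimum, by 1.2 kcal/mol.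

What about a surrounding medium? The barrier, counted from the reactant at its lowest located minimum, moves by 0.5 kcal/mol on the way from the gas phase into a conductor-like polarizable continuum model of acetonitrile, at B3LYP-D3(BJ)/def2-SVP, in electronic energy: the two values count as about the same. The barrier, counted from the reactant at its lowest located minimum, moves by 0.0 kcal/mol on the way from the gas phase into the SMD (solvation model based on density) continuum model of acetonitrile, at B3LYP-D3(BJ)/def2-SVP, in electronic energy: the two values count as about the same. The barrier, counted from the reactant at its lowest located minimum, moves by 0.3 kcal/mol on the way from the gas phase into a conductor-like polarizable continuum model of toluene, at B3LYP-D3(BJ)/def2-SVP, in electronic energy: the two values count as about the same. The barrier, counted from the reactant at its lowest located minimum, moves by 0.5 kcal/mol on the way from the gas phase into the SMD (solvation model based on density) continuum model of toluene, at B3LYP-D3(BJ)/def2-SVP, in electronic energy: the two values count as about the same.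

Where does the step lead? The path ends with a reaction energy that comes to -1.4 kcal/mol between the minima at the two ends of the path, in electronic energy at ωB97M-V/def2-TZVP//B3LYP-D3(BJ)/def2-SVP in the gas phase. The same path shows a reaction energy that comes to 7.8 kcal/mol between the minima at the two ends of the path, in electronic energy at B3LYP-D3(BJ)/def2-SVP in the gas phase. The step has a reaction energy that comes to -2.8 kcal/mol between the reactant and the product, each at its lowest located minimum, in electronic energy at ωB97M-V/def2-TZVP//B3LYP-D3(BJ)/def2-SVP in the gas phase. The blind forecast of -18.0 kcal/mol for the reaction energy in electronic energy between the reactant and the product, each at its lowest located minimum at ωB97M-V/def2-TZVP//B3LYP-D3(BJ)/def2-SVP in the gas phase proved 15.2 kcal/mol too low.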